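Bonds to make and break in `COC[N+:7]([CH-:9][CH:5]=[CH2:4])=[CH2:2]>>COC[N:7]1[CH:9]=[CH:5][CH2:4][CH2:2]1`: C2-C4 forms, and as drawn no bond breaks outright. As drawn, from left to right, this step is a 1,5-electrocyclisation of a C-vinyl azomethine ylide. The reactant is neutral overall but drawn with separated charges: N7 carries the formal plus charge and C9 the formal minus charge. N7 holds three groups: a double bond to C2, a single bond to C9, and a single bond to the methoxymethyl group. C2 is a methylene end with two hydrogens and nothing else on it. C9 bears one hydrogen and is joined to C5. C5 also bears one hydrogen and has a double bond to C4, and C4 is a second methylene end with two hydrogens. Read along the chain, the order is C2, N7, C9, C5, C4, with a methylene carbon at each terminus, and those two termini are the carbons that join. The methoxymethyl group on N7 is the one substituent on these five chain atoms, and its own bonds stand unchanged on both sides as drawn. N7-C2 drops to a single bond. C5-C4 drops to a single bond. C9-C5 rises to a double bond. The product is a neutral five-membered ring of N7, C9, C5, C4 and C2, closed by the new C2-C4 bond. Its one double bond lies between C9 and C5, C2 and C4 are saturated ring carbons with two hydrogens each, and N7 is an uncharged nitrogen with three single bonds, still bearing the methoxymethyl group. Barriers from the reactant at its lowest located minimum, in electronic energy, in the gas phase, on geometries optimised at B3LYP-D3(BJ)/def2-SVP. This step's barrier reads 10.6 kcal/mol at M06-2X/def2-TZVP and 9.3 kcal/mol at ωB97M-V/def2-TZVP, a move by -1.3 kcal/mol. Its class, 93 steps computed alike, has a median of -1.6 kcal/mol for that change, with eight of ten from -2.4 kcal/mol to -1.4 kcal/mol: this step lies over the upper end of that span. A next step of this class computed alike: its barrier at M06-2X/def2-TZVP plus the class's median, give or take 0.8 kcal/mol, is what to expect at ωB97M-V/def2-TZVP: it held in eight of ten or more of these steps. For this step the sum is 9.0 kcal/mol and the barrier at ωB97M-V/def2-TZVP 9.3 kcal/mol: 0.3 kcal/mol apart, within the allowance; the allowance is the longer of the span's two sides, so a step beyond the span's nearer end can still lie within the allowance; with nothing added the two barriers lie 1.3 kcal/mol apart; this step is one of the 93 steps counted.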